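`[CoH:4]<-1(<-[CH2:3]=[CH:1]1CCCCCCCC#CC#CCO)(<-[C-]#[O+])(<-[C-:6]#[O+])<-[P:5](c1ccccc1)(c1ccccc1)c1ccccc1`

Next to the cobalt sit a hydride, H4, and a terminal alkene, C1 and C3, held side-on. A saturated chain on C1 runs out to a diyne and ends in a primary alcohol. The step reads: `[CoH:4]<-1(<-[CH2:3]=[CH:1]1CCCCCCCC#CC#CCO)(<-[C-]#[O+])(<-[C-:6]#[O+])<-[P:5](c1ccccc1)(c1ccccc1)c1ccccc1>>[Co:4]([CH2:3][CH2:1]CCCCCCCC#CC#CCO)(<-[C-]#[O+])(<-[P:5](c1ccccc1)(c1ccccc1)c1ccccc1)<-[C-:6]#[O+]`

What happens here is a hydride shift from cobalt to the inner carbon of a bound alkene. In the starting complex Co4 carries triphenylphosphine and two carbon monoxide ligands. The atoms to follow are H4, C1 and C3. In the final drawing C3 alone ties the chain to the cobalt, and the phosphine and both carbon monoxide ligands remain on the metal. The coordinates and energies were taken from the neural network potential OrbMol v2; OrbMol v2 approximates ωB97M-V/def2-TZVPD, and a small network taught at this level on similar steps corrected geometries and energies alike.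

The drawing leaves several matters open. What spin state does the complex take? Where does the phosphine stand as the hydrogen moves? How does the alkene sit against the hydride before the shift? Does the hydrogen reach the carbon before it lets go of the metal, or after? What does the cobalt still hold at the end? How far does the alkene go towards a single bond? And how far above the start does the saddle point lie, and where does the final form lie?

The answers begin with the surroundings of the metal. The complex was taken as a singlet throughout. At the start P5 stands beside H4 on Co4, and at the end it still stands beside H4. The alkene starts turned across the bond from Co4 to H4 and has not fully lined up at the saddle point.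

The hydrogen comes next. Co4-H4 passes from 1.46 Å in the first minimum to 1.49 Å at the saddle and to 1.75 Å in the second minimum. C1-H4 passes from 1.69 Å at the saddle to 1.17 Å in the second minimum. C1-H4 forms while Co4-H4 and Co4-C1 turn into an agostic contact. Co4-C1 measures 2.13 Å in the transition state, against 2.07 Å in the first minimum and 2.24 Å in the second minimum. The drawing leaves it out, but at the end H4 and C1 are still held by Co4, an agostic contact.

The carbon framework follows. C1-C3 moves from 1.39 Å through 1.40 Å at the saddle to 1.50 Å. Co4-C3 is 2.06 Å at the saddle point and 1.96 Å in the second minimum. The shape of the saddle point is read from its angles: at the transition state the angle C3-Co4-H4 comes to 86°, and the angle Co4-H4-C1 measures 84° at the saddle. Among the spectator ligands, Co4-C6 is 1.81 Å in the first minimum, 1.77 Å at the saddle point and 1.77 Å in the second minimum.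

The energies complete the walk. The measure is gas-phase electronic energy, from the starting form. The path crosses a saddle point 8.0 kcal/mol above the start. One starting conformer lies behind the barrier. Counted from the start, the final form is 1.7 kcal/mol lower. Zero-point energy is missing from the electronic energies, while a hydrogen moves in this step. Forms with the ligands rearranged were not computed. No other reactive group of the molecule was examined. The drawing fixed which carbon ends on cobalt, and the calculation did not choose it.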